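`C1CC1[N+:1](=[CH2:2])[O-:9].NC(=O)[CH:5]=[CH2:3]`

The question is what exchanging the ethyl group on N1 for a cyclopropyl group does to the barrier and the transition state of this nitrone cycloaddition with acrylamide. In `[CH2:2]=[N+:1]([O-:9])C1CC1` N1 carries the cyclopropyl group and in `[CH2:2]=[N+:1]([O-:9])CC` the ethyl group; in both, N1 is joined to the methylene carbon C2 and to O9, which bears the formal negative charge. The partner `[CH2:3]=[CH:5]C(N)=O` has the amide group on C5 and a methylene end at C3. C2-C5 and O9-C3 form, so a ring of five atoms closes with N1 in it, and C2-N1 and C5-C3 each drop to a single bond. The varied group stands on N1, which forms no new bond and sits next to C2 and O9, the two nitrone atoms that do. Both members take the endo shape, with the amide carbonyl group s-cis to the reacting C5-C3 double bond.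

The forecaster reasoned that a group one atom removed from the reacting centres would act only indirectly. It expected the rigid cyclopropyl ring to count slightly against that member, since the ethyl group could rotate its methyl away. The forecaster thought that the ring could share its bent bonds with the nitrone pi system. That overlap should be partly lost at the transition state, and it should also raise the filled orbital of the dipole to the benefit of acrylamide. The forecaster judged that these two effects would nearly cancel. It expected the two barriers to come out about the same, with ethyl slightly beneath.

Energies come next: the level is ωB97M-V/def2-TZVP//B3LYP-D3(BJ)/def2-SVP in the gas phase and the energies are given in electronic energy, unless something else is named; a barrier is counted from the separated molecules. The blind forecast that the two barriers would come out about the same does not hold: the barrier in electronic energy above the separated molecules at ωB97M-V/def2-TZVP//B3LYP-D3(BJ)/def2-SVP in the gas phase for the ethyl member, 6.1 kcal/mol, is lower than that for the cyclopropyl member, 8.5 kcal/mol. In the calculation, the barrier in electronic energy above the separated molecules at ωB97M-V/def2-TZVP//B3LYP-D3(BJ)/def2-SVP in the gas phase of the cyclopropyl member lies 2.4 kcal/mol above that of the ethyl member. On the size of that gap, the blind forecast of 0.5 kcal/mol for the gap between the two barriers in electronic energy above the separated molecules at ωB97M-V/def2-TZVP//B3LYP-D3(BJ)/def2-SVP in the gas phase came out 1.9 kcal/mol too small.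

Now each member's transition state, one forming bond at a time. C2 stands next to the varied group on N1, and C5 carries the amide group. The bond to look at next is C2-C5. C2-C5 at the transition state of the ethyl member, 2.22 Å, is longer than that bond at the transition state of the cyclopropyl member, 2.17 Å. The other new bond joins O9 to C3, and O9 too stands next to N1. The optimised cyclopropyl structure has C2-C5 at 2.17 Å and O9-C3 at 1.97 Å at the transition state of the cyclopropyl member, and the ethyl one has C2-C5 at 2.22 Å and O9-C3 at 1.95 Å at the transition state of the ethyl member. The progress of a bond needs a measure: by bond order is meant the Wiberg bond order in the IAO basis, at B3LYP-D3(BJ)/def2-SVP. The two members are about the same in the O9-C3 distance, the share of its change in bond order that C2-C5 has made and the share of its change in bond order that O9-C3 has made, all at the transition state. Along the path, the transition state is central in both members.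

With the ring closed, the reaction energy in electronic energy between the separate, relaxed molecules of the two sides at ωB97M-V/def2-TZVP//B3LYP-D3(BJ)/def2-SVP in the gas phase for the cyclopropyl member, -35.9 kcal/mol, is lower than that for the ethyl member, -34.6 kcal/mol. For comparison, the barrier in electronic energy above the separated molecules at B3LYP-D3(BJ)/def2-SVP in the gas phase for the cyclopropyl member, 3.7 kcal/mol, is higher than that for the ethyl member, 1.4 kcal/mol.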